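`Nc1c[nH]c([NH2:4])[cH:3]1`

Before any number is trusted, the ring in which the bonds change has to be traced. At the saddle point the reacting atoms form a ring of four atoms: C3, the ring carbon next to it that bears the amino group, the nitrogen N4 of that group, and the hydrogen H3 on its way across. The whole step is `Nc1c[nH]c([NH2:4])[cH:3]1>>NC1=[C:3]=C([NH3+:4])N[CH-]1`.

What can be read from the drawn structures? In the reactant `Nc1c[nH]c([NH2:4])[cH:3]1` H3 sits on C3, and N4 is a neutral amino nitrogen. In the product `NC1=[C:3]=C([NH3+:4])N[CH-]1` the C3-H3 bond breaks and the N4-H3 bond forms. N4 then carries three hydrogens and a positive formal charge, C3 is drawn with two double bonds, and a ring carbon next to the ring nitrogen carries the negative formal charge. Two bonds change, and nothing else is exchanged.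

What has to be fixed before an energy means anything? For all that comes next, the level is B3LYP-D3(BJ)/def2-SVP in the gas phase and the energies are given in electronic energy, unless something else is named; a barrier is counted from the minimum at the reactant end of the path.

How high is the saddle point where its geometry was found, and where does the path end? The calculation gives a barrier of 86.6 kcal/mol in electronic energy above the minimum at the reactant end of the path at B3LYP-D3(BJ)/def2-SVP in the gas phase. For the far end it gives a reaction energy of 81.9 kcal/mol in electronic energy between the minima at the two ends of the path at B3LYP-D3(BJ)/def2-SVP in the gas phase.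

How much of this belongs to the step and how much to the level chosen? The geometries stay as they are, and the energies are taken anew. With the next functional the calculation gives a barrier of 86.9 kcal/mol in electronic energy above the minimum at the reactant end of the path at M06-2X/def2-TZVP//B3LYP-D3(BJ)/def2-SVP in the gas phase, and beside it a reaction energy of 79.3 kcal/mol in electronic energy between the minima at the two ends of the path at M06-2X/def2-TZVP//B3LYP-D3(BJ)/def2-SVP in the gas phase. As for the shift, going from B3LYP-D3(BJ)/def2-SVP to M06-2X/def2-TZVP//B3LYP-D3(BJ)/def2-SVP, in electronic energy in the gas phase, moves the barrier, counted from the minimum at the reactant end of the path, by 0.3 kcal/mol, which counts as about the same.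

What does the remaining functional say of the same saddle point? The calculation gives a barrier of 85.9 kcal/mol in electronic energy above the minimum at the reactant end of the path at ωB97M-V/def2-TZVP//B3LYP-D3(BJ)/def2-SVP in the gas phase, with a reaction energy of 78.2 kcal/mol in electronic energy between the minima at the two ends of the path at ωB97M-V/def2-TZVP//B3LYP-D3(BJ)/def2-SVP in the gas phase. Against the geometry's own level, going from B3LYP-D3(BJ)/def2-SVP to ωB97M-V/def2-TZVP//B3LYP-D3(BJ)/def2-SVP, in electronic energy in the gas phase, moves the barrier, counted from the minimum at the reactant end of the path, by 0.7 kcal/mol, which counts as about the same.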